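`CO[c:7]1[cH:8][cH:6]oc(=O)[cH:4]1.C[C:2]#[C:3]C(F)(F)F`

The bonds to be made are C4-C2 and C6-C3, and the labelled atoms that carry them stand in this reaction: `CO[c:7]1[cH:8][cH:6]oc(=O)[cH:4]1.C[C:2]#[C:3]C(F)(F)F>>CO[C:7]1=[CH:8][C@H:6]2OC(=O)[C@@H:4]1[C:2](C)=[C:3]2C(F)(F)F`.

The step drawn here, read from left to right, is a Diels-Alder reaction of a 2-pyrone with an alkyne.

The pyrone is `CO[c:7]1[cH:8][cH:6]oc(=O)[cH:4]1`, a six-membered ring of five carbons and one oxygen. Read around the ring from C4: C4 bears a hydrogen and is joined to the carbonyl carbon of the lactone, C7 bears the methoxy group, C8 bears a hydrogen, and C6 bears a hydrogen and is joined to the ring oxygen. The ring oxygen and the carbonyl carbon complete the ring between C6 and C4. The alkyne is `C[C:2]#[C:3]C(F)(F)F`, a chain of four carbons with the triple bond C2-C3 at its centre. C2 bears a methyl group, and C3 bears a trifluoromethyl group.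

C4 and C6 stand opposite each other in the ring, with C7 and C8 on one side and the lactone oxygen and carbonyl carbon on the other. The new bond C4-C2 joins the ring carbon next to the carbonyl group to the alkyne carbon with the methyl group. The new bond C6-C3 joins the ring carbon next to the ring oxygen to the alkyne carbon with the trifluoromethyl group. Written with localised bonds, the pyrone has the double bonds C4-C7 and C8-C6, with C7-C8 single between them. In the same step, C4-C7 drops to a single bond, C8-C6 drops to a single bond, and C7-C8 rises to a double bond. C2-C3 goes from triple to double. No bond breaks outright.

The product is `CO[C:7]1=[CH:8][C@H:6]2OC(=O)[C@@H:4]1[C:2](C)=[C:3]2C(F)(F)F`. New in it is a six-membered all-carbon ring through C4, C7, C8, C6, C3 and C2, spanned by the lactone bridge between C4 and C6, each now a saturated carbon with its hydrogen.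

Both barriers count from the separated molecules, at B3LYP-D3(BJ)/def2-SVP, with geometries and harmonic frequencies of that level, as ideal gases at 298.15 K and 1 atm each; in this class two molecules meet at the saddle point. Added here are the changes in zero-point energy and thermal enthalpy and the entropy term, which is minus the temperature times the change in entropy. A correction of +13.6 kcal/mol leads from 18.8 kcal/mol in electronic energy to 32.4 kcal/mol in free energy. Two molecules become one unit at the saddle point, so free motion turns into vibration: the entropy term alone comes to +13.3 kcal/mol. Four in five of 157 counted reactions of the class show a correction from +12.4 kcal/mol to +14.8 kcal/mol, median +13.5 kcal/mol; here it lies inside that range. What to try on a further reaction of the class: add 13.5 kcal/mol, allow a margin of 1.3 kcal/mol; at least four cases in five stayed inside that. For this reaction the sum is 32.3 kcal/mol, the computed barrier 32.4 kcal/mol: a gap of 0.1 kcal/mol, inside the margin.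

How often such an estimate holds was counted on some computed cases of the class; for further cases it may hold less often.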